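The bonds to be made and broken belong to `C/[C:9]([CH3:1])=[CH:3]/[CH:5]=[N:7]/c1ccccc1>>C[C:9](=[CH2:1])/[CH:3]=[CH:5]\[NH:7]c1ccccc1`. H1-N7 forms. H1-C1 breaks.

As drawn, from left to right, this step is a [1,5] sigmatropic shift of hydrogen from a methyl group, cis to the imine carbon and facing the lone pair of nitrogen, to the nitrogen of a 1-azadiene, giving a dienamine.

What stands on the reactant side? `CC(C)=C/C=N/c1ccccc1` is an azadiene, an imine with C5-N7 drawn double, joined through the single bond C3-C5 to a carbon-carbon double bond, C9-C3. C1 is one of the two methyl carbons on C9, and it holds three hydrogens, H1 among them. N7 bears a phenyl ring and no hydrogen.

What stands on the product side? `[CH2:1]=[C:9](C)/[CH:3]=[CH:5]\[NH:7]c1ccccc1` is a dienamine. N7 holds the former H1 in a new N-H bond, and C1 is a methylene end with two hydrogens left on it.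

What becomes of the chain between the two reacting atoms? It runs from C1 through C9, C3 and C5 to N7, and each of its four bonds changes as drawn. C1-C9 rises to a double bond. C9-C3 drops to a single bond. C3-C5 rises to a double bond. C5-N7 drops to a single bond.

How is C3-C5 drawn on the product side? It has C9 and N7 on the same side, the cis arrangement.

For both reaction energies the reactant side's energy is taken off the product side's: a difference between the reactant and the product, each at its lowest located minimum; the geometries, the harmonic frequencies and the energies all come from one level, B3LYP-D3(BJ)/def2-SVP in the gas phase; the class is one in which one molecule becomes another.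

The correction of this step is +0.8 kcal/mol: its reaction energy is 1.5 kcal/mol in electronic energy and 2.3 kcal/mol with zero-point energy.

Every vibration keeps some energy even at absolute zero, its zero-point energy; the number of molecules stays the same, so no free motion is traded for vibration: the correction comes from vibrations that have grown stiffer or softer.

Class aside, over 14,077 computed steps in which one molecule becomes another, none larger than 26 non-hydrogen atoms, the corrections centre on a median of 0.0 kcal/mol, with four in five between -0.9 kcal/mol and +1.8 kcal/mol; for any such step of a class not counted here the electronic reaction energy stands as the estimate; margin 1.8 kcal/mol.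

+0.9 kcal/mol is the median correction of 71 counted steps of this one class; four in five of them lie from +0.8 kcal/mol to +1.2 kcal/mol; this step's own correction lies at the lower end of that range.

To estimate the reaction energy with zero-point energy of a further step of this class, add 0.9 kcal/mol to its electronic reaction energy and allow 0.3 kcal/mol, that range's farthest reach from its median; both margins are on the correction between the two kinds of energy, neither on the level's own error.

This step by the coarser rule: 1.5 kcal/mol unchanged, against 2.3 kcal/mol from the calculation, a gap of 0.8 kcal/mol, inside that rule's margin of 1.8 kcal/mol.

By the class's rule the estimate is 1.5 kcal/mol plus 0.9 kcal/mol, or 2.4 kcal/mol: a gap of 0.1 kcal/mol to the computed 2.3 kcal/mol, inside that rule's margin of 0.3 kcal/mol; of the two the class's rule lands nearer.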